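Which bonds have to be made and broken in `C[C:3](=[CH2:6])[C:9](F)=[CH2:8].[CH2:7]=[O:1]>>C[C:3]1=[C:9](F)[CH2:8][O:1][CH2:7][CH2:6]1`? C6-C7 and C8-O1 form; C6-C3, C9-C8 and C7-O1 each drop to a single bond, and C3-C9 rises to a double bond. The step drawn here, read from left to right, is a hetero-Diels-Alder reaction of a diene with a heterodienophile. What are the two molecules? The diene is a chain of four carbons, C6, C3, C9 and C8, with methylene ends at C6 and C8. C3 carries a methyl group and C9 a fluorine atom. Its partner is formaldehyde, whose C7 is a methylene carbon doubly bonded to O1. What is new in the product? You get a six-membered ring with one oxygen atom: O1 now bears C7 and C8, and C6, C7 and C8 are ring methylene groups. The ring double bond C3-C9 carries the methyl group on C3 and the fluorine atom on C9. The two barriers are taken from the separated molecules; one level serves throughout, B3LYP-D3(BJ)/def2-SVP, for geometries and harmonic frequencies too; free energies are for ideal gases at 1 atm each, 298.15 K; in this class two molecules meet at the saddle point. To reach a free energy of activation the electronic barrier is corrected for zero-point energy, for thermal enthalpy and, through minus the temperature times its change, for entropy. In free energy the barrier of this step reads 32.3 kcal/mol, in electronic energy 18.9 kcal/mol: they differ by the correction, +13.4 kcal/mol. The entropy term alone comes to +12.2 kcal/mol: at the saddle point two molecules move as one unit, and free motion has turned into vibration. Counted over 630 of the class's steps, the correction has a median of +15.1 kcal/mol; the middle four fifths reach from +14.2 kcal/mol to +15.9 kcal/mol; the step told here lies under that range. A margin of 0.9 kcal/mol around the electronic barrier plus 15.1 kcal/mol took in at least four in five of these steps: keep it for a further step. For this step the sum is 34.0 kcal/mol, the computed barrier 32.3 kcal/mol: a gap of 1.7 kcal/mol, outside the margin.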